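What correction does the barrier of this step take, and what margin do I keep on a further step of its class?

Let us begin with the groups on the reacting atoms in the drawn reaction, `[CH3:9][OH:6].FC(F)[C:1](C(F)(F)F)=[O:3]>>[CH2:9]=[O:6].FC(F)[C@@H:1](C(F)(F)F)[OH:3]`. The first molecule, `[CH3:9][OH:6]`, is methanol: C9 carries three hydrogens, H9 among them, and is joined to O6, which carries H6. The second molecule, `[O:3]=[C:1](C(F)F)C(F)(F)F`, is a ketone: C1 is double-bonded to O3, carries no hydrogen, and has a trifluoromethyl group and a difluoromethyl group as its two carbon neighbours. As drawn, from left to right, this step is an uncatalysed transfer of two hydrogens from an alcohol to a carbonyl group.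

Now take the two hydrogens one at a time. H9 stands on C9 on the left and on C1 on the right, so H9-C9 breaks and H9-C1 forms. H6 stands on O6 on the left and on O3 on the right, so O6-H6 breaks and H6-O3 forms. C9-O6 rises to a double bond, and C1-O3 drops to a single bond. The products are formaldehyde, `C=O`, and the alcohol `[OH:3][C@@H:1](C(F)F)C(F)(F)F`, whose C1 now bears four different groups.

The two barriers are taken from the separated molecules; one level serves throughout, B3LYP-D3(BJ)/def2-SVP in the gas phase, for geometries and harmonic frequencies too; in this class two molecules meet at the saddle point. Zero-point energy is what a molecule's vibrations keep at absolute zero; a barrier takes in its change from starting point to saddle point. This step's barrier is 13.4 kcal/mol in electronic energy and 10.9 kcal/mol with zero-point energy: a correction of -2.5 kcal/mol. Counted over 131 of the class's steps, the correction has a median of -2.4 kcal/mol; the middle four fifths reach from -2.9 kcal/mol to -2.0 kcal/mol; the step told here lies inside that range. To estimate a further step of this class, take 2.4 kcal/mol off its electronic barrier and expect to be within 0.5 kcal/mol, as for at least four in five counted steps. What the median correction gives here, 11.0 kcal/mol, misses the computed 10.9 kcal/mol by 0.1 kcal/mol: inside the margin. This step's electronic barrier is better taken from ωB97M-V/def2-TZVP, which on the same geometries gives 23.5 kcal/mol.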